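In `CO[B:1](OC)[CH2:3]/[CH:2]=[CH:5]/C.C[CH:6]=[O:7]>>CO[B:1](OC)[O:7][C@H:6](C)[C@@H:5](C)[CH:2]=[CH2:3]`, the boron atom B1 carries two methoxy groups and the methylene carbon C3. C3 is joined to C2, and C2 is double-bonded to C5, which bears a methyl group and one hydrogen; C3 and that methyl group stand on opposite sides of the double bond. In the second molecule, the aldehyde, C6 bears a methyl group and one hydrogen and is double-bonded to O7.

The step drawn here, read from left to right, is an allylboration of an aldehyde.

Two new bonds are drawn and one bond is broken. C5-C6 forms between the methyl-bearing alkene carbon and the carbonyl carbon. B1-O7 forms between the boron and the carbonyl oxygen. C3-B1 breaks, and the boron no longer bears a carbon. C2-C3 rises to a double bond, while C5-C2 and O7-C6 each drop to a single bond. At the saddle point the six atoms B1, C3, C2, C5, C6 and O7 form a ring, in a boat shape. In the product, B1 bears three oxygen atoms, one of them O7 on C6; C5 bears a vinyl group made of C2 and C3; and C5 and C6 are drawn as two adjacent stereocentres.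

The two barriers told here count from the separated molecules; in this class two molecules meet at the saddle point; all at B3LYP-D3(BJ)/def2-SVP, geometries and harmonic frequencies too, as ideal gases at 298.15 K and 1 atm each. The Gibbs free energy of activation is the electronic barrier plus the changes in zero-point energy and thermal enthalpy, plus the entropy term, which is minus the temperature times the change in entropy. This step's barrier: 7.3 kcal/mol in electronic energy, 24.4 kcal/mol in free energy; the correction is +17.1 kcal/mol. By itself the entropy term is +16.5 kcal/mol: two molecules that moved freely are one unit at the saddle point, and that motion is now vibration. In the 56 steps counted for this class the median correction is +17.2 kcal/mol, four in five from +16.3 kcal/mol to +18.2 kcal/mol; this step's correction lies inside that range. On a further step of the class add 17.2 kcal/mol to the electronic barrier and keep a margin of 1.0 kcal/mol: that held in at least four of five counted steps. The rule's answer for this step is 24.5 kcal/mol, the calculated barrier 24.4 kcal/mol; they part by 0.1 kcal/mol: inside the margin.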